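Question: for the exo addition of `C=CC(N)=O` to `COc1ccoc1`, what does "the barrier" mean, and which numbers can carry that name?

Answer. Begin with the bonds. In the labelled reaction `CO[c:5]1[cH:7][cH:9]o[cH:4]1.NC(=O)[CH:3]=[CH2:1]>>CO[C:5]1=[CH:7][C@H:9]2O[C@@H:4]1[CH2:1][C@@H:3]2C(N)=O`, C9-C3 forms and C4-C1 forms. These are the two new bonds between the partners, and no bond breaks. Inside the furan ring, C9-C7 drops to a single bond and C5-C4 drops to a single bond, while C7-C5 rises to a double bond. In the acrylamide, C3-C1 drops to a single bond. C5 carries the methoxy group and C3 carries the amide group. The six labelled carbons close a ring of six atoms at the transition state, which has the exo shape, with the amide carbonyl group s-cis to the reacting C3-C1 double bond. The ring oxygen ends up as a bridge between C9 and C4 in the product `COC1=C[C@H]2O[C@@H]1C[C@@H]2C(N)=O`.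

There is one saddle point. From which starting point is its height counted? At which level of theory is it evaluated? What does a surrounding medium do to it? Each choice yields a number of its own. A convention comes before any value: the level is ωB97M-V/def2-TZVP//B3LYP-D3(BJ)/def2-SVP in the gas phase and the energies are given in electronic energy, unless something else is named; a barrier is counted from the separated molecules.

Under that convention the calculation gives a barrier in electronic energy above the separated molecules at ωB97M-V/def2-TZVP//B3LYP-D3(BJ)/def2-SVP in the gas phase that comes to 16.6 kcal/mol.

Now the starting point of the count. Which other zero is there for two molecules that meet ahead of the saddle point? The same saddle point also has a barrier in electronic energy above the complex of the two partners at ωB97M-V/def2-TZVP//B3LYP-D3(BJ)/def2-SVP in the gas phase that comes to 18.1 kcal/mol. How far apart do the two zeros lie at the level of the geometries themselves? There, counted from the complex of the two partners the barrier in electronic energy at B3LYP-D3(BJ)/def2-SVP in the gas phase is 3.5 kcal/mol higher than counted from the separated molecules. Keep basis-set superposition in mind: with a double-zeta basis, partners that sit close use each other's basis functions, so the complex and the saddle point both come out a few kcal/mol too low relative to the separated molecules.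

Next the level of theory, with every structure left untouched. In that comparison, keeping the structures of the saddle point and of the minima on both sides as B3LYP-D3(BJ)/def2-SVP gave them, the barrier in electronic energy above the separated molecules in the gas phase is 13.2 kcal/mol at B3LYP-D3(BJ)/def2-SVP, 12.2 kcal/mol at B3LYP-D3(BJ)/6-31G(d), 16.4 kcal/mol at B3LYP-D3(BJ)/def2-TZVP, 16.7 kcal/mol at ωB97X-D/6-311+G(d,p) and 16.6 kcal/mol at ωB97M-V/def2-TZVP. The shifts against the level of the geometries come one by one. For the other double-zeta basis, set against B3LYP-D3(BJ)/def2-SVP, B3LYP-D3(BJ)/6-31G(d)//B3LYP-D3(BJ)/def2-SVP moves the barrier, counted from the separated molecules, by 0.9 kcal/mol, which counts as about the same, both in electronic energy in the gas phase. With the triple-zeta basis and the same functional, set against B3LYP-D3(BJ)/def2-SVP, B3LYP-D3(BJ)/def2-TZVP//B3LYP-D3(BJ)/def2-SVP raises the barrier, counted from the separated molecules, by 3.2 kcal/mol, both in electronic energy in the gas phase. With another functional, set against B3LYP-D3(BJ)/def2-SVP, ωB97X-D/6-311+G(d,p)//B3LYP-D3(BJ)/def2-SVP raises the barrier, counted from the separated molecules, by 3.5 kcal/mol, both in electronic energy in the gas phase.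

Finally the medium, taken as a continuum around the same structures. For toluene, going from the gas phase to a conductor-like polarizable continuum model of toluene at B3LYP-D3(BJ)/def2-SVP, in electronic energy, moves the barrier, counted from the separated molecules, by 0.0 kcal/mol, which counts as about the same, and going from the gas phase to the SMD (solvation model based on density) continuum model of toluene at B3LYP-D3(BJ)/def2-SVP, in electronic energy, moves the barrier, counted from the separated molecules, by 0.0 kcal/mol, which counts as about the same. For acetonitrile, going from the gas phase to a conductor-like polarizable continuum model of acetonitrile at B3LYP-D3(BJ)/def2-SVP, in electronic energy, moves the barrier, counted from the separated molecules, by 0.1 kcal/mol, which counts as about the same, and going from the gas phase to the SMD (solvation model based on density) continuum model of acetonitrile at B3LYP-D3(BJ)/def2-SVP, in electronic energy, moves the barrier, counted from the separated molecules, by 0.3 kcal/mol, which counts as about the same.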